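Question: which bonds does the step `C=C[C:9]#[N+:1][O-:5].C/[N:8]=[CH:3]/CC(F)(F)F>>C=C[C:9]1=[N:1][O:5][C@@H:3](CC(F)(F)F)[N:8]1C` make and break, and what stands on each of its sides?

As drawn, from left to right, this step is a 1,3-dipolar cycloaddition of a nitrile oxide to an imine.

C9-N8 and O5-C3 have to be made; these are the two new bonds of the product side. As drawn, nothing is broken outright: C9-N1 drops from a triple bond to a double bond, and N8-C3 drops to a single bond.

Two molecules stand on the left. The nitrile oxide `C=C[C:9]#[N+:1][O-:5]` carries a vinyl group on C9, which is triple-bonded to N1; N1 bears a formal positive charge and is bonded to O5, which bears a formal negative charge. The imine `C/[N:8]=[CH:3]/CC(F)(F)F` has a methyl group on N8 and, on C3, one hydrogen and a trifluoroethyl group.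

One molecule stands on the right: `C=C[C:9]1=[N:1][O:5][C@@H:3](CC(F)(F)F)[N:8]1C`, a five-membered ring in the sequence C9, N1, O5, C3, N8, with both formal charges gone. In this ring C3 is a stereocentre, drawn with one defined configuration, and it bears hydrogen, O5, N8 and the trifluoroethyl group. N8 is bonded to three carbons: C9, C3 and the methyl carbon.

Electronic energies in the gas phase are used throughout; one set of geometries, optimised at B3LYP-D3(BJ)/def2-SVP, serves both levels; a reaction energy is the difference between the separate, relaxed molecules of the two sides. From B3LYP-D3(BJ)/def2-SVP to B3LYP-D3(BJ)/def2-TZVP this step's reaction energy goes from -40.0 kcal/mol to -34.0 kcal/mol: the reaction energy shifts by +6.0 kcal/mol. In this class, with 74 steps counted, shifts run from +4.2 kcal/mol to +6.8 kcal/mol in eight cases of ten, with a median of +5.4 kcal/mol; this step, one of those counted, lies inside that span. As to a further step of the class, the reaction energy at B3LYP-D3(BJ)/def2-TZVP is estimated as the one at B3LYP-D3(BJ)/def2-SVP plus 5.4 kcal/mol, give or take 1.4 kcal/mol, as far as that span reaches from the median; what the margin covers is the shift's spread among the counted steps, not the error of either level. This step by the rule: -40.0 kcal/mol plus 5.4 kcal/mol comes to -34.6 kcal/mol; at B3LYP-D3(BJ)/def2-TZVP the calculation gives -34.0 kcal/mol; the difference, 0.6 kcal/mol, is inside the margin. On the same geometries the more reliable ωB97M-V/def2-TZVP gives this step a reaction energy of -45.1 kcal/mol.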